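`C/[N:8]=[N+:5](\C)[N-:6]C(=O)C(F)(F)F.C[C:2]#[CH:3]>>C[N:8]1[N:5](C)[N:6](C(=O)C(F)(F)F)[C:2](C)=[CH:3]1`

`C/[N:8]=[N+:5](\C)[N-:6]C(=O)C(F)(F)F.N#CC[C:2]#[CH:3]>>C[N:8]1[N:5](C)[N:6](C(=O)C(F)(F)F)[C:2](CC#N)=[CH:3]1`

Taken from left to right as drawn, the one reaction is a 1,3-dipolar cycloaddition of an azimine to an alkyne and so is the other.

One change separates the two structures: the alkyne of the methyl member has a methyl group on C2, and the alkyne of the cyanomethyl member has a cyanomethyl group there, a methylene carbon bearing a cyano group.

Left-hand side, both members: two separate molecules. One is the azimine, a chain of N8, N5 and N6, with a methyl group on N8, a methyl group on N5 and a trifluoroacetyl group on N6; N5 carries a formal positive charge and N6 a formal negative charge. The other is the alkyne, with its triple bond C2-C3, a hydrogen on C3 and the varied group on C2. Right-hand side, both members: one molecule, with a five-membered ring of N8, N5, N6, C2 and C3.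

Two bonds form, in both members: N8-C3 and N6-C2. No pair of bonded atoms comes apart. N8-N5 drops to a single bond. C3-C2, triple on the left-hand side, is a double bond on the right-hand side. N5 and N6 have lost their formal charges.

The varied group stands on C2 on each side, directly on an atom whose bonds change: an alkyne carbon on the left-hand side, the ring carbon bonded to N6 on the right-hand side. In the cyanomethyl member the methylene carbon is the atom on C2, and the cyano group stands on that methylene carbon, outside the ring.

Right-hand side less left-hand side, taken between the separate, relaxed molecules of the two sides: that is either member's reaction energy; reactants and products keep the structures optimised at B3LYP-D3(BJ)/def2-SVP, where their harmonic frequencies are computed as well; which member has the lower, that is the more negative, reaction energy is said only for differences above 1.0 kcal/mol; the level B3LYP-D3(BJ)/def2-SVP and the gas phase are common to the four reaction energies; the conditions behind a free energy are an ideal gas at 1 atm for each molecule, and 298.15 K; a product that is one molecule has less free motion than the two reactants had, and only the free energy counts that loss of entropy.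

In electronic energy the methyl member shows a reaction energy of -64.5 kcal/mol, the cyanomethyl member one of -68.2 kcal/mol: the cyanomethyl member is lower in reaction energy by 3.7 kcal/mol.

The reaction energies in free energy are -46.4 kcal/mol (the methyl member) and -49.3 kcal/mol (the cyanomethyl member), so that the cyanomethyl member lies 2.9 kcal/mol lower.

On paper, the cyanomethyl member's reaction forwards and the methyl member's backwards add up to an exchange, whose energy is the cyanomethyl member's reaction energy less the methyl member's.

On going from electronic energy to free energy the reaction energy of the methyl member shifts by +18.1 kcal/mol, the one of the cyanomethyl member by +18.9 kcal/mol; the difference was -3.7 kcal/mol and becomes -2.9 kcal/mol: a change of 0.8 kcal/mol.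

From 377 reactions of this class 570 pairs were formed and counted: a pair's difference changes by a median of 0.7 kcal/mol, against 17.1 kcal/mol for a reaction energy alone, both as sizes; in eight pairs out of ten the change is 1.3 kcal/mol or less; for the 447 pairs that can be ranked in electronic energy, the ranking in free energy is the same in 418, reversed in 1 and too close to call in 28; that count includes this pair.

In the case of one more pair from this class, carry the difference in electronic energy over unchanged; eight times out of ten the difference in free energy lies within 1.3 kcal/mol of that; the ranking is kept in 418 of 447 ranked pairs; for a single reaction energy the median shift is 17.1 kcal/mol, two times the difference's 0.7 kcal/mol or more; the accuracy of the harmonic treatment is not what these counts test.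

Held against that rule, this pair's difference changes by 0.8 kcal/mol, within the rule's 1.3 kcal/mol; the cyanomethyl member stays the lower member, in electronic energy and in free energy.

How often such an estimate holds was counted on some computed cases of the class; for further cases it may hold less often.

B3LYP-D3(BJ)/def2-SVP puts the electronic reaction energies too low: on the same geometries ωB97M-V/def2-TZVP gives -61.5 kcal/mol for the methyl member and -64.8 kcal/mol for the cyanomethyl member.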